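`O=CC[C@:6]1(F)[N:3]=[N:4]1>>O=CC[C:6]F.[N:3]#[N:4]`

`N#CC[C@:6]1([F:1])[N:3]=[N:4]1>>N#CC[C:6][F:1].[N:3]#[N:4]`

As drawn, from left to right, either reaction is a loss of dinitrogen from a diazirine to a carbene.

The single change between the two structures is the group at the end of the side chain: a formyl group in the formyl member, a cyano group in the cyano member. Each molecule is a three-membered ring of C6, N3 and N4, with a double bond between the two nitrogen atoms. C6 also bears a fluorine atom and a methylene carbon, and this methylene carbon bears the varied group. In both members C6-N3 and C6-N4 break, the ring opens, and no new bond forms between separate atoms. N3 and N4 stay bonded and leave as dinitrogen, drawn with a triple bond. The varied group stands neither on C6 nor on an atom of the ring: the methylene carbon lies between the group and C6. The other product is the carbene, in which C6 keeps only its fluorine atom and its methylene carbon.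

Each structure is the one optimised at B3LYP-D3(BJ)/def2-SVP, whatever the level of its energy; the numbers compared are electronic energies in the gas phase; the zero of both barriers is the reactant at its lowest located minimum; at 1.0 kcal/mol or less a gap counts as too close to call.

For the formyl member the barrier at B3LYP/def2-SVP is 34.9 kcal/mol, for the cyano member it is 36.6 kcal/mol; between the two lies a gap of 1.7 kcal/mol, the formyl member being the lower.

At B3LYP-D3(BJ)/def2-SVP one finds a barrier of 34.3 kcal/mol for the formyl member and of 36.3 kcal/mol for the cyano member, a gap of 2.0 kcal/mol with the formyl member as the lower.

With the change of level the formyl member's barrier moves by -0.6 kcal/mol and the cyano member's by -0.3 kcal/mol; taken as the cyano member's barrier less the formyl member's, the gap is +1.7 kcal/mol at B3LYP/def2-SVP and +2.0 kcal/mol at B3LYP-D3(BJ)/def2-SVP, a move of 0.3 kcal/mol.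

Over 102 counted pairs, made of 78 reactions of this class, the sizes of the moves have these medians: 0.5 kcal/mol for a barrier, 0.4 kcal/mol for a gap; for eight of ten gaps the move is 0.7 kcal/mol or less; where the gap is called at B3LYP/def2-SVP, in 61 pairs, the order holds at B3LYP-D3(BJ)/def2-SVP in 55, turns in none and is too close to call in 6; this pair is one of those counted.

For a further pair of this class, the gap at B3LYP/def2-SVP carries over to B3LYP-D3(BJ)/def2-SVP as it is, within 0.7 kcal/mol in eight cases of ten; a barrier by itself moves by 0.5 kcal/mol in the median, more than a gap (0.4 kcal/mol) but less than twice as far; the 0.7 kcal/mol comes from the spread of the gaps' moves and holds nothing of the error of either level.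

Here the gap moves by 0.3 kcal/mol and so lies within the 0.7 kcal/mol that eight of ten keep; and the order stands: the lower barrier is the formyl member's at B3LYP/def2-SVP and at B3LYP-D3(BJ)/def2-SVP.

How often such an estimate holds was counted on some computed cases of the class; for further cases it may hold less often.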